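Which bonds change in the step `COC/[C:8]([CH:9]=[O:4])=[C:2](\C)[CH3:3]>>COC/[C:8](=[CH:9]/[OH:4])[C:2](C)=[CH2:3]`, and how high is its barrier?

H3-O4 has to form and H3-C3 has to break. The step drawn here, read from left to right, is a [1,5] sigmatropic shift of hydrogen from a methyl group, cis to the carbonyl group, to the oxygen of an enone or enal, giving a dienol. The reactant `COC[C:8]([CH:9]=[O:4])=[C:2](C)[CH3:3]` is an enal: C9 carries the carbonyl oxygen O4, and C8, next to it, is double-bonded to C2. C8 also bears a methoxymethyl group, and C2 bears two methyl groups, of which C3 is the one that gives up H3. H3 passes from C3 to O4. In the product `[CH2:3]=[C:2](C)/[C:8](=[CH:9]\[OH:4])COC`, C3 is a methylene end on C2, and O4 is a hydroxyl oxygen on C9. C3-C2 rises to a double bond, C8-C9 rises to a double bond, C2-C8 drops to a single bond, and C9-O4 drops to a single bond.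

As its zero a barrier has the reactant at its lowest located minimum; all barriers rest on electronic energies from B3LYP-D3(BJ)/def2-SVP; the structures are the gas-phase ones throughout, and a solvent model is laid on them in single-point calculations. This step has a barrier of 26.6 kcal/mol in the gas phase and one of 28.2 kcal/mol in a conductor-like polarizable continuum model of acetonitrile, a shift of +1.6 kcal/mol with the change of medium. Across the 169 steps counted in this class, a median shift of +1.1 kcal/mol is found, and a span of +0.7 kcal/mol to +1.5 kcal/mol for eight of ten; this step is one of the counted; it lies above that span. With a further step of the class in view, the barrier in the gas phase plus 1.1 kcal/mol serves as the estimate of the one in the conductor-like model of acetonitrile, in most cases within 0.4 kcal/mol (so far does the span reach from its median); no error of a continuum model is in that margin, only the spread of the shift. For the step at hand, 26.6 kcal/mol plus 1.1 kcal/mol gives 27.7 kcal/mol, beside 28.2 kcal/mol computed in the conductor-like model of acetonitrile, so that 0.5 kcal/mol lies between the two, outside the margin; with nothing added the gap would be 1.6 kcal/mol.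

How often such an estimate holds was counted on some computed cases of the class; for further cases it may hold less often.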